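Exam question: for the reaction `O=[N+]([O-])c1ccc([C:4]#[N+:6][O-:8])cc1.O=C[C:1](Cl)=[CH2:3]>>O=C[C@@:1]1(Cl)[C:4](c2ccc([N+](=O)[O-])cc2)=[N:6][O:8][CH2:3]1`, which bonds change, where does the transition state lie on the path, and how high is the barrier?

Answer: start with what the drawing shows. In the nitrile oxide `O=[N+]([O-])c1ccc([C:4]#[N+:6][O-:8])cc1`, C4 is joined to N6 by a triple bond, N6 bears a formal positive charge, and O8, bonded only to N6, bears a formal negative charge. C4 carries a benzene ring, and a nitro group sits on that ring at the position opposite the carbon joined to C4. The other partner, `O=C[C:1](Cl)=[CH2:3]`, has a double bond between C1 and C3. C1 carries a chlorine atom and an aldehyde group, while C3 is a methylene end.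

Two bonds form: C4-C1 and O8-C3. In the drawing of the product, `O=C[C@@:1]1(Cl)[C:4](c2ccc([N+](=O)[O-])cc2)=[N:6][O:8][CH2:3]1`, they close a ring of five atoms: C1, C4, N6, O8 and C3. In that ring C1-C3 drops to a single bond, C4-N6 drops to a double bond, and the formal charges on N6 and O8 are gone. C1 keeps its chlorine atom and its aldehyde group, and C4 keeps its benzene ring with the nitro group.

The step drawn here, read from left to right, is a 1,3-dipolar cycloaddition of a nitrile oxide to an alkene.

The carbonyl group on C1 is s-trans in the transition state: its oxygen lies on the side of its bond to C1 away from the double bond C1-C3.

Two conventions hold for all that comes now. Unless something else is named, barriers are counted from the complex of the two partners and given in electronic energy, in the gas phase, at B3LYP-D3(BJ)/def2-SVP. Bond orders are Wiberg bond orders in the IAO basis.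

The pairs of atoms to watch along the path are C4 with C1 and O8 with C3: 1% into the stretch of the path in which the bonds change, the electronic energy at B3LYP-D3(BJ)/def2-SVP in the gas phase stands at 8.4 kcal/mol above the complex of the two partners; C4-C1 is 2.70 Å long (bond order 0.03), O8-C3 is 2.48 Å long (0.07).

Where does the transition state lie on the path? The transition state comes at 43% of the stretch of the path in which the bonds change.

How far have the two forming bonds changed there? The two forming bonds have made 32% of their change in bond order at the transition state, on average: by that measure (under 40% early, over 60% late) it is early; where it lies on the way, in per cent of the stretch, is another measure.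

How high is the barrier at this saddle point? The calculation gives a barrier of 17.9 kcal/mol at B3LYP-D3(BJ)/def2-SVP in the gas phase, in electronic energy, above the complex of the two partners. Beside it stands a barrier of 19.6 kcal/mol at ωB97M-V/def2-TZVP//B3LYP-D3(BJ)/def2-SVP in the gas phase, in electronic energy, above the complex of the two partners. The path has a single stage.

C4-C1 and O8-C3 are the bonds to read once more: 99% into the stretch of the path in which the bonds change, the electronic energy at B3LYP-D3(BJ)/def2-SVP in the gas phase stands at 19.0 kcal/mol below the complex of the two partners; C4-C1 is 1.66 Å long (bond order 0.90), O8-C3 is 1.50 Å long (0.90). The path goes on beyond the point at 99% of that stretch: the energy there is still 8.4 kcal/mol above the minimum at the product end of the path. The step has a reaction energy of -27.4 kcal/mol at B3LYP-D3(BJ)/def2-SVP in the gas phase, in electronic energy, between the minima at the two ends of the path. On the same geometries the more reliable ωB97M-V/def2-TZVP gives this step a reaction energy of -36.2 kcal/mol.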